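`COc1ccc(-c2ccc3c(c2)CC[C:3]3=[O:5])cc1.[MnH:6]<-1<-2(<-[C-]#[O+])(<-[NH:1](CC[P:4]2(C(C)C)C(C)C)CC[P:8]1(C(C)C)C(C)C)<-[C-]#[O+]`

Next to Mn6 we find the hydride H6, the amine nitrogen N1 with its proton H1, and the phosphorus atoms P4 and P8, with ethylene bridges tying N1 to each phosphorus. Here is the step we have on the board: `COc1ccc(-c2ccc3c(c2)CC[C:3]3=[O:5])cc1.[MnH:6]<-1<-2(<-[C-]#[O+])(<-[NH:1](CC[P:4]2(C(C)C)C(C)C)CC[P:8]1(C(C)C)C(C)C)<-[C-]#[O+]>>COc1ccc(-c2ccc3c(c2)CC[C@@H:3]3[O-:5])cc1.[Mn+:6]<-1<-2(<-[P:8](C(C)C)(CC[NH:1]2CC[P:4]1(C(C)C)C(C)C)C(C)C)(<-[C-]#[O+])<-[C-]#[O+]`.

At the start Mn6 holds two carbon monoxide ligands and an amine pincer with two diisopropylphosphino arms. A neural network potential named OrbMol v2 supplied both geometries and energies. Arrows in the drawing mark ligands that give both electrons of the bond. The two molecules lie together as one complex at the start. The partner is an aryl ketone: C3 and O5 form the carbonyl, C3 sits in a five-membered ring fused to a benzene ring, and that benzene ring carries a methoxyphenyl group. In the drawing C3-H6 forms, and Mn6-H6 breaks. In kind, the step is a hydride transfer from manganese to a carbonyl carbon, which gives an ion pair. All three points were computed as singlets.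

The forecaster had the drawing, the kind of step, the method and a note on the starting form, but no number. The forecaster judged H6 quite hydridic, with the two phosphine arms and the amine pushing density onto Mn6 and the carbonyl ligands withdrawing only part of it. It reasoned that H1 could reach O5 by a hydrogen bond, activating the ketone and holding the alkoxide as it formed, and it saw an outer-sphere delivery with no need for the ketone to sit on the metal. It expected the ketone to cost some energy, as reduction gave up its conjugation with the ring and the distant methoxyaryl group made C3 a little less electrophilic, while the ring strain at C3 changed little. It judged charge separation in the gas phase expensive. It reasoned, however, that the contact from H1 to O5 and the support of the carbonyls and phosphines for the electron-poor cation would keep the step only moderately uphill. It expected a modest barrier and a somewhat late saddle point for an endothermic step, with Mn6-H6 clearly stretched and C3-H6 still well above its final length.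

Let us now put the calculation on the board, and we state the conditions first. OrbMol v2 was fitted to ωB97M-V/def2-TZVPD, and a small network taught at that level on similar steps corrected its electronic energies. Zero-point energy is not part of the electronic energies, and a hydrogen moves in this step. Values are gas-phase electronic energy, measured from the first minimum. On that scale we write down a 12.9 kcal/mol barrier as our first entry. Only one starting arrangement and conformer of the partners was followed. Now we set the forecast beside it. The guess for the barrier, 13.0 kcal/mol, lay 0.1 kcal/mol too high. How far uphill does the step end? The second minimum sits 10.3 kcal/mol above the first. The guess of 6.0 kcal/mol for end minus start turned out 4.3 kcal/mol too low. The same profile gives us a barrier that comes to 2.6 kcal/mol for the way back. One barrier of the step, forward or back, is near the method's error.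

Next we turn to the geometry, following H6 between Mn6 and C3. Where does H6 sit? At the top C3-H6 is 1.60 Å. At the top Mn6-H6 measures 1.74 Å. Now the two forecast distances go up on the board. The forecast of 1.58 Å for C3-H6 in the transition structure proved 0.02 Å too short. The guess of 1.75 Å for Mn6-H6 at the saddle point proved 0.01 Å too long. How far is O5 from the proton on nitrogen? At the top O5···H1 comes to 1.92 Å. At the top N1-H1 comes to 1.03 Å. And the carbonyl we started from? O5-C3 is 1.25 Å at the top. Around the metal we tabulate the remaining contacts. Mn6-N1 is 2.14 Å at the top. Mn6-P4 is 2.29 Å at the top. Mn6-P8 is 2.33 Å at the top.

Last, we look at the finish. At the end H6 still bridges to Mn6, though the drawing shows no bond. H1 stays on N1, and at the end it holds O5 in an ion pair, and its own move was not followed. No bond lengths are given for the start and the end, as too few were checked. One boundary stays on the board. Only this step of the cycle was computed.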